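`CC(=O)[C@@:8]1([S@@:7](C)=[O:3])CCCC[CH2:9]1`

I look at C8 first. It carries an acetyl group and a sulfur, S7, and S7 bears a methyl group and O3. The neighbouring ring carbon C9 bears H9. The ring drawn here has six carbons. Now the step itself: `CC(=O)[C@@:8]1([S@@:7](C)=[O:3])CCCC[CH2:9]1>>CC(=O)[C:8]1=[CH:9]CCCC1.C[S:7][OH:3]`. I count the changes. H9-O3 forms, H9-C9 breaks and C8-S7 breaks. C9-C8 rises to a double bond. The acetyl group stays on C8, and S7 leaves with O3 and H9.

The step drawn here, read from left to right, is a sulfoxide syn elimination.

The forecaster pictured one concerted motion through a cyclic arrangement of C9, H9, O3, S7 and C8. It reasoned that the new double bond would end up conjugated with the ketone carbonyl. That should pull the barrier down. The forecaster thought the acetyl group would make C8 electron-poor, and it judged that less helpful for the departing carbon-sulfur bond. The forecaster reasoned that conjugation should outweigh this. For the overall energy, the forecaster reasoned that a weak carbon-sulfur bond would be traded for a strong oxygen-hydrogen bond, but it noted that a sulfur-oxygen double bond would be given up. It expected an uphill step.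

Now I need numbers. The level is ωB97M-V/def2-TZVP//B3LYP-D3(BJ)/def2-SVP in the gas phase and the energies are given in electronic energy, unless something else is named; a barrier is counted from the reactant at its lowest located minimum. The calculation finds a barrier of 37.6 kcal/mol in electronic energy above the reactant at its lowest located minimum at ωB97M-V/def2-TZVP//B3LYP-D3(BJ)/def2-SVP in the gas phase. The blind forecast of 28.0 kcal/mol for the barrier in electronic energy above the reactant at its lowest located minimum at ωB97M-V/def2-TZVP//B3LYP-D3(BJ)/def2-SVP in the gas phase lies 9.6 kcal/mol under the calculated value.

I start from that bare electronic energy and change the kind of energy. The zero-point term brings me to a barrier of 33.8 kcal/mol in electronic energy with zero-point energy above the reactant at its lowest located minimum at ωB97M-V/def2-TZVP//B3LYP-D3(BJ)/def2-SVP in the gas phase. Enthalpy comes next, with a barrier of 34.0 kcal/mol in enthalpy above the reactant at its lowest located minimum at ωB97M-V/def2-TZVP//B3LYP-D3(BJ)/def2-SVP in the gas phase. The free energy of activation is the free-energy difference between the saddle point and the reactant, the quantity that enters a rate constant. Here I get a barrier of 33.3 kcal/mol in free energy (harmonic, 1 atm) above the reactant at its lowest located minimum at ωB97M-V/def2-TZVP//B3LYP-D3(BJ)/def2-SVP in the gas phase. The low modes come next, and I have a barrier of 33.4 kcal/mol in free energy (low modes after Grimme, 1 atm) above the reactant at its lowest located minimum at ωB97M-V/def2-TZVP//B3LYP-D3(BJ)/def2-SVP in the gas phase. I switch the standard state and arrive at a barrier of 33.4 kcal/mol in free energy (low modes after Grimme, 1 M) above the reactant at its lowest located minimum at ωB97M-V/def2-TZVP//B3LYP-D3(BJ)/def2-SVP in the gas phase. I repeat the walk where the geometries were made. Going from electronic energy to electronic energy with zero-point energy at B3LYP-D3(BJ)/def2-SVP in the gas phase lowers the barrier, counted from the reactant at its lowest located minimum, by 3.8 kcal/mol. Going from electronic energy to free energy (low modes after Grimme, 1 M) at B3LYP-D3(BJ)/def2-SVP in the gas phase lowers the barrier, counted from the reactant at its lowest located minimum, by 4.2 kcal/mol.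

Now I fix the geometries and change the method. On the geometries optimised at B3LYP-D3(BJ)/def2-SVP, the saddle point's and those of the minima on both sides, the barrier in electronic energy above the reactant at its lowest located minimum in the gas phase comes to 24.1 kcal/mol at B3LYP-D3(BJ)/def2-SVP, 29.8 kcal/mol at B3LYP-D3(BJ)/def2-TZVP, 30.3 kcal/mol at ωB97X-D/def2-SVP, 36.4 kcal/mol at ωB97X-D/def2-TZVP and 37.6 kcal/mol at ωB97M-V/def2-TZVP. I set each entry against the first. Take the basis set alone. In electronic energy in the gas phase, the change from B3LYP-D3(BJ)/def2-SVP to B3LYP-D3(BJ)/def2-TZVP//B3LYP-D3(BJ)/def2-SVP raises the barrier, counted from the reactant at its lowest located minimum, by 5.7 kcal/mol. Take the functional alone. In electronic energy in the gas phase, the change from B3LYP-D3(BJ)/def2-SVP to ωB97X-D/def2-SVP//B3LYP-D3(BJ)/def2-SVP raises the barrier, counted from the reactant at its lowest located minimum, by 6.2 kcal/mol. Take both. In electronic energy in the gas phase, the change from B3LYP-D3(BJ)/def2-SVP to ωB97X-D/def2-TZVP//B3LYP-D3(BJ)/def2-SVP raises the barrier, counted from the reactant at its lowest located minimum, by 12.3 kcal/mol.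

Where does the step lead? The path ends with a reaction energy in electronic energy between the minima at the two ends of the path at ωB97M-V/def2-TZVP//B3LYP-D3(BJ)/def2-SVP in the gas phase that comes to 1.6 kcal/mol. I also find a reaction energy in electronic energy between the minima at the two ends of the path at B3LYP-D3(BJ)/def2-SVP in the gas phase that comes to -6.3 kcal/mol. I then reach a reaction energy in electronic energy between the separate, relaxed molecules of the two sides at ωB97M-V/def2-TZVP//B3LYP-D3(BJ)/def2-SVP in the gas phase that comes to 16.2 kcal/mol. The blind forecast of 7.0 kcal/mol for the reaction energy in electronic energy between the separate, relaxed molecules of the two sides at ωB97M-V/def2-TZVP//B3LYP-D3(BJ)/def2-SVP in the gas phase lies 9.2 kcal/mol under the calculated value.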